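`C/[N+:3]([CH2-:6])=[CH:2]/C#N.C[C:7](C)=[CH2:5]`

Bonds to be made in this step: C2-C5 forms and C6-C7 forms. Apart from changes in bond order and formal charge, that is the whole step as drawn. The reactants are `C/[N+:3]([CH2-:6])=[CH:2]/C#N` and `C[C:7](C)=[CH2:5]`, and the full change is `C/[N+:3]([CH2-:6])=[CH:2]/C#N.C[C:7](C)=[CH2:5]>>C[N:3]1[CH2:6][C:7](C)(C)[CH2:5][C@@H:2]1C#N`.

Reading the structures. In the charged molecule N3 carries the formal positive charge and a methyl group. On one side of N3 sits C6, a methylene end with the formal negative charge. On the other side sits C2, which bears the cyano group. In the alkene, C5 is the methylene end and C7 carries the two methyl groups. The cyano-bearing carbon therefore joins the methylene end of the alkene, and the anionic methylene joins the dimethyl-substituted carbon. The product `C[N:3]1[CH2:6][C:7](C)(C)[CH2:5][C@@H:2]1C#N` has a five-membered ring made of N3, C6, C7, C5 and C2, and the alkene double bond is drawn single in it, as is the C2-N3 double bond.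

Note to self on how the energies were obtained: the saddle point and the minima on both sides were optimised at B3LYP-D3(BJ)/def2-SVP, and every other level named below is a single point on those geometries.

Questions for later. How does the barrier of this step respond when the geometry's own level is exchanged for each of the others? And how high is the barrier at each of them?

Convention for these notes: what follows is electronic energy at B3LYP-D3(BJ)/def2-SVP in the gas phase wherever nothing else is named, with each barrier counted from the separated molecules.

Shifts come ahead of the barriers, with the levels taken in the order of their names. To start with, going from B3LYP-D3(BJ)/def2-SVP to B3LYP-D3(BJ)/6-31G(d)//B3LYP-D3(BJ)/def2-SVP, in electronic energy in the gas phase, moves the barrier, counted from the separated molecules, by 0.9 kcal/mol, which counts as about the same. Next, going from B3LYP-D3(BJ)/def2-SVP to ωB97X-D/def2-SVP//B3LYP-D3(BJ)/def2-SVP, in electronic energy in the gas phase, raises the barrier, counted from the separated molecules, by 1.7 kcal/mol. Then, going from B3LYP-D3(BJ)/def2-SVP to ωB97X-D/6-311+G(d,p)//B3LYP-D3(BJ)/def2-SVP, in electronic energy in the gas phase, raises the barrier, counted from the separated molecules, by 3.0 kcal/mol. Finally, going from B3LYP-D3(BJ)/def2-SVP to ωB97X-D/def2-TZVP//B3LYP-D3(BJ)/def2-SVP, in electronic energy in the gas phase, raises the barrier, counted from the separated molecules, by 4.8 kcal/mol.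

Now the barriers themselves. At the geometry's own level the calculation gives a barrier in electronic energy above the separated molecules at B3LYP-D3(BJ)/def2-SVP in the gas phase that comes to 2.9 kcal/mol. The single points then yield a barrier in electronic energy above the separated molecules at B3LYP-D3(BJ)/6-31G(d)//B3LYP-D3(BJ)/def2-SVP in the gas phase that comes to 2.1 kcal/mol. After that comes a barrier in electronic energy above the separated molecules at ωB97X-D/def2-SVP//B3LYP-D3(BJ)/def2-SVP in the gas phase that comes to 4.6 kcal/mol. The following entry in my notes is a barrier in electronic energy above the separated molecules at ωB97X-D/6-311+G(d,p)//B3LYP-D3(BJ)/def2-SVP in the gas phase that comes to 6.0 kcal/mol. The set closes with a barrier in electronic energy above the separated molecules at ωB97X-D/def2-TZVP//B3LYP-D3(BJ)/def2-SVP in the gas phase that comes to 7.7 kcal/mol.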